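For the fragmentation `C#[C:4][CH2:7][N:8](N)[C:5](C)=O>>N[N:8]=[CH2:7].C#[C:4][C:5](C)=O`, how high is the barrier above the reactant, and what is the reaction energy? The answer is wanted in the following convention. The RGD1 data set gives the saddle point and the energies: electronic energies at B3LYP-D3/TZVP in the gas phase, each side as the set optimised it, each molecule on its own. Ours, on the set's geometries, are the bond orders (Wiberg, IAO basis) and the IAO charges, at B3LYP-D3(BJ)/def2-SVP. The set assigned the saddle point to this reaction with a trained classifier, and it reports no path followed from it at a DFT level.

The solution begins with the drawn structures. In the reactant `C#[C:4][CH2:7][N:8](N)[C:5](C)=O`, N8 carries an amino group, the acetyl carbon C5 and the methylene carbon C7, and C7 in turn is bonded to the alkyne carbon C4. On the product side stand `N[N:8]=[CH2:7]` and `C#[C:4][C:5](C)=O`. Setting the two sides against each other, C7-C4 breaks, N8-C5 breaks, and C5-C4 forms, while C7-N8 rises to a double bond. The acetyl group and the alkynyl group thus exchange their partners for each other, and the four atoms C4, C7, N8 and C5 form the ring of reacting atoms at the saddle point.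

What do the three forming and breaking bonds look like in that ring? The optimised saddle point has C5-C4 at 1.78 Å and C7-C4 at 1.92 Å and N8-C5 at 1.74 Å at the transition state. How far has each bond come in its bond order? For the new bond, C5-C4 has made 57% of its change in bond order; for the two breaking bonds, C7-C4 has made 58% of its change in bond order, and N8-C5 has made 49% of its change in bond order. On the two bonds at C4: at the transition state, C7-C4 and C5-C4 are about equally far along. The bond between the two remaining ring atoms shows a bond order of 1.32 for C7-N8 at the transition state. Do the changes share one measure? The computed bond orders yield a synchronicity of 0.95 at the transition state, and the transition state is central.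

How high does such a four-membered exchange stand? The calculation finds an 83.0 kcal/mol barrier above the reactant. What do the two product molecules cost or return? The same energies give a reaction energy of 27.0 kcal/mol. For the back reaction there is a reverse barrier above the separate products that comes to 56.0 kcal/mol.

The answer: a barrier of 83.0 kcal/mol above the reactant at B3LYP-D3/TZVP; a reaction energy of 27.0 kcal/mol at B3LYP-D3/TZVP.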